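`C[C:8](=[O:9])[C:7](c1cccnc1)=[C:4]=[O:10].C[C:1]#[CH:2]>>C[c:8]1[o:9][c:1](C)[cH:2][c:4](=[O:10])[c:7]1-c1cccnc1`

`C[C:8](=[O:9])[C:7](c1cccnc1)=[C:4]=[O:10].CO[C:1]#[CH:2]>>CO[c:1]1[o:9][c:8](C)[c:7](-c2cccnc2)[c:4](=[O:10])[cH:2]1`

Each of the two reactions drawn here, read from left to right, is a [4+2] cycloaddition of an alpha-oxoketene with an alkyne to a 4H-pyran-4-one.

The alpha-oxoketene is the same molecule in the methyl member and the methoxy member. Its chain runs from the ketone carbon C8, which carries a methyl group and the oxygen O9, through C7, which carries a pyridine ring, to the ketene carbon C4, which is doubly bonded to C7 and to O10. The second molecule in each member is a terminal alkyne with the triple bond C1-C2, and C2 carries a hydrogen. In both reactions two bonds form, O9-C1 and C4-C2, and no bond breaks as drawn. Within the chain, O9-C8 drops to a single bond, C8-C7 rises to a double bond and C7-C4 drops to a single bond, while C1-C2 goes from a triple bond to a double bond. The one group that is changed stands directly on C1, an atom that gains a bond: a methyl group in the methyl member, and a methoxy group, attached through its own oxygen, in the methoxy member. Each product is a pyranone, a six-membered ring of five carbons and one oxygen. In that ring O9 is bonded to C1 and C8, C4 keeps O10 as its ketone oxygen, C7 keeps the pyridine ring and C8 keeps its methyl group. C1 keeps the changed group, and C2 keeps its hydrogen.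

One set of geometries, from B3LYP-D3(BJ)/def2-SVP, serves both levels; every barrier below is an electronic energy in the gas phase; which barrier is the lower is said only for gaps over 1.0 kcal/mol; for either member a barrier is the height above the separated molecules.

At B3LYP/def2-SVP one finds a barrier of 20.7 kcal/mol for the methyl member and of 11.9 kcal/mol for the methoxy member: the methoxy member has the lower one, by 8.8 kcal/mol.

At B3LYP-D3(BJ)/def2-SVP, the methyl member has a barrier of 14.4 kcal/mol and the methoxy member one of 5.6 kcal/mol; the gap is 8.8 kcal/mol, and the lower barrier is the methoxy member's.

Set against B3LYP/def2-SVP, B3LYP-D3(BJ)/def2-SVP moves the methyl member's barrier by -6.3 kcal/mol and the methoxy member's by -6.3 kcal/mol; the gap, the methoxy member's barrier less the methyl member's, stays at -8.8 kcal/mol: no move, to the tenth.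

Over 299 counted pairs, made of 216 reactions of this class, 5.7 kcal/mol is the median size of a barrier's move and 0.3 kcal/mol that of a gap's; eight of ten gaps move by 0.6 kcal/mol or less; where the gap is called at B3LYP/def2-SVP, in 177 pairs, the order holds at B3LYP-D3(BJ)/def2-SVP in 172, turns in none and is too close to call in 5; this pair is one of those counted.

If a further pair of this class is in question, the gap at B3LYP/def2-SVP stands for the gap at B3LYP-D3(BJ)/def2-SVP, give or take 0.6 kcal/mol in eight cases of ten; the barriers themselves move at least twice as far: 5.7 kcal/mol in the median against 0.3 kcal/mol; the 0.6 kcal/mol comes from the spread of the gaps' moves and holds nothing of the error of either level.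

For this pair the gap's move is 0.0 kcal/mol: within the 0.6 kcal/mol of eight in ten; the methoxy member has the lower barrier at B3LYP/def2-SVP and at B3LYP-D3(BJ)/def2-SVP alike: the order holds.

How often such an estimate holds was counted on some computed cases of the class; for further cases it may hold less often.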